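Two bonds have to break in `CCC(=O)c1cccc(-[n:5]2[n:2][n:8][c:4](C)[n:3]2)c1>>CCC(=O)c1cccc([N-:5][N+:3]#[C:4]C)c1.[N:2]#[N:8]`: C4-N8 and N5-N2. The step drawn here, read from left to right, is a loss of dinitrogen from a 2-substituted tetrazole to a nitrile imine. The reactant, `CCC(=O)c1cccc(-[n:5]2[n:2][n:8][c:4](C)[n:3]2)c1`, holds a five-membered tetrazole ring of four nitrogen atoms and one carbon atom. Read round that ring, the atoms run N5, N2, N8, C4, N3 and back to N5. N5 bears a phenyl ring, and C4, the only carbon of the tetrazole, bears a methyl group. The phenyl ring also carries a propanoyl group, a ketone, in the position meta to N5. C4-N8 joins the ring carbon to N8, and N5-N2 joins the substituted nitrogen to its neighbour N2. With both gone, N2 and N8 are bonded to each other and to nothing else. On the product side, N2-N8 is the triple bond of dinitrogen, `N#N`. The other product, `C[C:4]#[N+:3][N-:5]c1cccc(C(=O)CC)c1`, is an open chain of three atoms attached to the phenyl ring. N5 stands at the aryl end of the chain with a formal negative charge, N3 stands in the middle with a formal positive charge, and C4 stands at the far end with its methyl group. C4-N3 is drawn there as a triple bond. The drawing shows no bond between atoms that were apart in the reactant: each bond of the two products links atoms already linked on the left.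

Each reaction energy is taken between the separate, relaxed molecules of the two sides; one set of geometries, optimised at B3LYP-D3(BJ)/def2-SVP, serves both levels; electronic energies in the gas phase are used throughout. For this step the calculation gives a reaction energy of 16.6 kcal/mol at B3LYP/def2-SVP and of 20.4 kcal/mol at B3LYP-D3(BJ)/def2-SVP; the shift is +3.8 kcal/mol. Within the class, over 274 counted steps, shifts run from +2.9 kcal/mol to +4.3 kcal/mol in eight cases of ten, with a median of +3.6 kcal/mol; this step, one of those counted, lies inside that span. As to a further step of the class, the class's rule gives that step's reaction energy at B3LYP-D3(BJ)/def2-SVP as the one at B3LYP/def2-SVP plus 3.6 kcal/mol; 0.7 kcal/mol is the margin, as far as that span reaches from the median; the margin tells how well the one level can stand in for the other in this class, not how accurate either is. Worked on this step, 16.6 kcal/mol plus 3.6 kcal/mol makes 20.2 kcal/mol; at B3LYP-D3(BJ)/def2-SVP the calculation gives 20.4 kcal/mol; the two values lie 0.2 kcal/mol apart, inside the margin.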